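Which bonds change in `c1coc(C2(c3ccco3)C[C:5](=[O+:8][O-:3])C2)c1>>c1coc(C2(c3ccco3)C[C:5]3(C2)[O:3][O:8]3)c1`, between which labelled atoms, and what stands on each side of the step?

The bond to be made is C5-O3, and C5-O8 drops to a single bond; no bond between these three atoms is gone from the product side. The step drawn here, read from left to right, is a closure of a carbonyl oxide to a dioxirane.

The reactant `[O-:3][O+:8]=[C:5]1CC(c2ccco2)(c2ccco2)C1` is built on a cyclobutane ring. C5 is a member of that ring and carries the carbonyl oxide unit: it is double-bonded to O8, and O8 is singly bonded to the terminal O3. As drawn, O8 bears a formal positive charge and O3 a formal negative charge, and the molecule is neutral overall. Across the cyclobutane ring from C5 stands a carbon that bears two furan rings, each joined through the carbon next to its ring oxygen.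

The product `c1coc(C2(c3ccco3)C[C:5]3(C2)[O:3][O:8]3)c1` is a dioxirane, and it is drawn with no formal charge at all. The dioxirane is a three-membered ring of one carbon and two oxygen atoms. That ring shares its carbon, C5, with the cyclobutane ring, so the product is a spiro compound. C5 carries one double bond and two single bonds on the left of the arrow, and four single bonds on the right. O3 has one bond on the left and two on the right, and its negative charge is gone. O8 has a double and a single bond on the left, two single bonds on the right, and its positive charge is gone.

Throughout this class one molecule becomes another; for both reaction energies the reactant side's energy is taken off the product side's: a difference between the reactant and the product, each at its lowest located minimum; a single level serves throughout, B3LYP-D3(BJ)/def2-SVP in the gas phase, for geometries and harmonic frequencies too; ideal gases, 1 atm for each species, 298.15 K: so the free energies are defined; the entropy term is the step's change of entropy times minus the temperature, and entropy that is lost gives that term a plus sign. This step's reaction energy: -21.5 kcal/mol in electronic energy, -20.9 kcal/mol in free energy; the correction is +0.6 kcal/mol. +0.2 kcal/mol is the entropy term by itself: with the count of molecules unchanged, translation carries over and rotation nearly so; the rest of the correction, +0.4 kcal/mol, is zero-point energy and thermal enthalpy. Whatever the class, over 17,607 computed steps in which one molecule becomes another, the largest with 26 non-hydrogen atoms, the corrections have +0.1 kcal/mol as their median, and four in five of them lie from -1.6 kcal/mol to +3.1 kcal/mol; for any such step of a class not counted here the rule by the count of molecules lets the electronic reaction energy stand as the estimate; margin 3.0 kcal/mol. Within the class, over 32 counted steps, the correction has its median at +1.1 kcal/mol; +0.3 kcal/mol to +1.6 kcal/mol holds four of five; this step lies inside that range. To estimate the reaction energy in free energy of a further step of this class, add 1.1 kcal/mol to its electronic reaction energy and allow a margin of 0.8 kcal/mol (how far that range reaches from its median: at least four in five of the counted steps stay within that margin); a margin here is on the correction alone, not on the reaction energy's own accuracy; a class whose margin is over half of its median (0.8 kcal/mol on 1.1 kcal/mol) settles the correction's sign in four cases of five and leaves its size between +0.3 kcal/mol and +1.6 kcal/mol: the sign carries over, the amount does not. Here the rule by the count of molecules leaves -21.5 kcal/mol as it stands, and the calculation gives -20.9 kcal/mol: a gap of 0.6 kcal/mol, inside that rule's margin of 3.0 kcal/mol. The class's rule, worked likewise: -21.5 kcal/mol plus 1.1 kcal/mol gives -20.4 kcal/mol, and that lies 0.5 kcal/mol from the computed -20.9 kcal/mol, inside the class's margin of 0.8 kcal/mol; on this step the class's rule is the closer of the two.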